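`CO/[C:4]([CH3:7])=[CH:3]/[C:6](C)=[O:9]>>CO[C:4](=[CH2:7])/[CH:3]=[C:6](/C)[OH:9]`

`C[C:6](=[O:9])/[CH:3]=[C:4](/c1cccnc1)[CH3:7]>>C/[C:6]([OH:9])=[CH:3]/[C:4](c1cccnc1)=[CH2:7]`

Read from left to right, both reactions drawn here are of one class: each is a [1,5] sigmatropic shift of hydrogen from a methyl group, cis to the carbonyl group, to the oxygen of an enone or enal, giving a dienol.

The single change between the two structures is the group on C4: the methoxy member carries a methoxy group there, bound through its oxygen, and the 3-pyridyl member carries a 3-pyridyl group, bound through a ring carbon. That group is a six-membered ring with one nitrogen atom. The rest of the two reactants is drawn alike. C4 holds the methyl carbon C7 and is double-bonded to C3, and C3 is joined to the carbonyl carbon C6, which holds O9 and a methyl group of its own. In both reactions the H7-C7 bond breaks and the H7-O9 bond forms. In the same step, C7-C4 rises to a double bond, C4-C3 drops to a single bond, C3-C6 rises to a double bond and C6-O9 drops to a single bond. The varied group stands directly on C4, an atom of the reacting chain with a bond changing on each side of it; C7 and O9, the two atoms that exchange H7, do not carry it. Each product is a dienol, with a terminal methylene at C7, a hydroxyl group at O9 on C6, and the varied group still on C4.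

A barrier means, for both members, the height above the reactant at its lowest located minimum; at 1.0 kcal/mol or less a gap counts as too close to call; every barrier below is computed at B3LYP-D3(BJ)/def2-SVP in the gas phase; one set of geometries, from B3LYP-D3(BJ)/def2-SVP, serves both kinds of energy, and the harmonic frequencies come from there too; zero-point-corrected means that the zero-point energy of the harmonic vibrations is added to the electronic energy.

The methoxy member's barrier stands at 27.3 kcal/mol and the 3-pyridyl member's at 26.3 kcal/mol in electronic energy; at 1.0 kcal/mol apart the two are too close to call.

In the zero-point-corrected energy the barrier is 24.7 kcal/mol for the methoxy member and 23.6 kcal/mol for the 3-pyridyl member, a gap of 1.1 kcal/mol with the 3-pyridyl member as the lower.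

Between electronic energy and the zero-point-corrected energy the two barriers move by -2.6 kcal/mol (the methoxy member) and -2.7 kcal/mol (the 3-pyridyl member); the 3-pyridyl member's barrier less the methoxy member's makes a gap of -1.0 kcal/mol before the change and of -1.1 kcal/mol after, a move of 0.1 kcal/mol.

For the 75 pairs counted in this class, which 67 reactions make up, the median size of a barrier's move is 2.6 kcal/mol, that of a gap's move 0.1 kcal/mol; 0.1 kcal/mol or less holds for eight of ten gaps; the order that is called in electronic energy, in 28 pairs, stands in the zero-point-corrected energy in 27, is turned round in none and is too close to call in 1; the count holds this pair too.

Turning to a further pair of the class, what the gap is in electronic energy serves as the estimate in the zero-point-corrected energy, and 0.1 kcal/mol is what eight of ten keep within; the barriers themselves move at least twice as far: 2.6 kcal/mol in the median against 0.1 kcal/mol; these numbers are on the change of the kind of energy alone, not on how true the harmonic treatment is.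

With 0.1 kcal/mol, the move of this pair's gap lies within the 0.1 kcal/mol that eight of ten keep; and an order that cannot be called in electronic energy is called in the zero-point-corrected energy: the lower barrier is the 3-pyridyl member's.

How often such an estimate holds was counted on some computed cases of the class; for further cases it may hold less often.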